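What can be trusted before any energy is quoted? The drawing: `c1coc(/[CH:8]=[CH:3]/[CH:2]=[CH2:6])c1.CO/[CH:1]=[CH:4]/C#N>>CO[C@H:1]1[C@H:8](c2ccco2)[CH:3]=[CH:2][CH2:6][C@@H:4]1C#N`. C8 carries a furan ring and stands at one end of a four-carbon chain, whose other end, C6, is a methylene end. In the partner, C1 carries a methoxy group and C4 carries a cyano group. Reading across to the product, two bonds form, C6-C4 and C8-C1, and a carbon ring of six atoms closes. C2-C3 rises to a double bond, while C3-C8, C6-C2 and C4-C1 each drop to a single bond. The step drawn here, read from left to right, is a Diels-Alder reaction.

Any number needs a source, so where do the structures come from? The saddle point and the minima on both sides were optimised at B3LYP-D3(BJ)/def2-SVP, and every other level named below is a single point on those geometries. At the saddle point the reacting atoms form a ring of six atoms, and the shape is endo, with cyano as the reference group. Two questions stay open. How high is the barrier, and what is the reaction energy, at the level of the geometries? How far does each number differ at the other levels?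

Unless the sentence names something else, read every energy as electronic energy at B3LYP-D3(BJ)/def2-SVP in the gas phase and every barrier as measured from the separated molecules. For the level of the geometries, the calculation finds a barrier of 21.6 kcal/mol at B3LYP-D3(BJ)/def2-SVP in the gas phase, in electronic energy, above the separated molecules. The step carries a reaction energy of -30.5 kcal/mol at B3LYP-D3(BJ)/def2-SVP in the gas phase, in electronic energy, between the separate, relaxed molecules of the two sides.

What does another functional return on the same basis set? On those geometries the calculation yields a barrier of 19.4 kcal/mol at PBE0-D3(BJ)/def2-SVP//B3LYP-D3(BJ)/def2-SVP in the gas phase, in electronic energy, above the separated molecules. Beside it stands a reaction energy of -40.0 kcal/mol at PBE0-D3(BJ)/def2-SVP//B3LYP-D3(BJ)/def2-SVP in the gas phase, in electronic energy, between the separate, relaxed molecules of the two sides. Set against B3LYP-D3(BJ)/def2-SVP, PBE0-D3(BJ)/def2-SVP//B3LYP-D3(BJ)/def2-SVP lowers the barrier, counted from the separated molecules, by 2.2 kcal/mol; both barriers are in electronic energy in the gas phase.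

Now take that functional with the other basis set: what does the step carry there? On those geometries the step has a barrier of 22.6 kcal/mol at PBE0-D3(BJ)/def2-TZVP//B3LYP-D3(BJ)/def2-SVP in the gas phase, in electronic energy, above the separated molecules. The two sides are separated by a reaction energy of -34.6 kcal/mol at PBE0-D3(BJ)/def2-TZVP//B3LYP-D3(BJ)/def2-SVP in the gas phase, in electronic energy, between the separate, relaxed molecules of the two sides. Set against B3LYP-D3(BJ)/def2-SVP, PBE0-D3(BJ)/def2-TZVP//B3LYP-D3(BJ)/def2-SVP moves the barrier, counted from the separated molecules, by 1.0 kcal/mol: the two values count as about the same; both barriers are in electronic energy in the gas phase.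

The next level has that basis set and a different functional, and the same two questions apply to it. The answer to the first is a barrier of 27.2 kcal/mol at ωB97M-V/def2-TZVP//B3LYP-D3(BJ)/def2-SVP in the gas phase, in electronic energy, above the separated molecules. The answer to the second is a reaction energy of -36.9 kcal/mol at ωB97M-V/def2-TZVP//B3LYP-D3(BJ)/def2-SVP in the gas phase, in electronic energy, between the separate, relaxed molecules of the two sides. Set against B3LYP-D3(BJ)/def2-SVP, ωB97M-V/def2-TZVP//B3LYP-D3(BJ)/def2-SVP raises the barrier, counted from the separated molecules, by 5.6 kcal/mol; both barriers are in electronic energy in the gas phase.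

One level remains, and it differs from that one in both functional and basis set. What does it give? On the same geometries the answer is a barrier of 26.8 kcal/mol at ωB97X-D/6-311+G(d,p)//B3LYP-D3(BJ)/def2-SVP in the gas phase, in electronic energy, above the separated molecules. With it comes a reaction energy of -36.7 kcal/mol at ωB97X-D/6-311+G(d,p)//B3LYP-D3(BJ)/def2-SVP in the gas phase, in electronic energy, between the separate, relaxed molecules of the two sides. Set against B3LYP-D3(BJ)/def2-SVP, ωB97X-D/6-311+G(d,p)//B3LYP-D3(BJ)/def2-SVP raises the barrier, counted from the separated molecules, by 5.2 kcal/mol; both barriers are in electronic energy in the gas phase.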